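The groups on the reacting atoms can be read straight off the reaction as drawn: `O=[C:2]1[CH2:9][C@@:5](C2OCCO2)(C(F)(F)F)[O:4]1>>O=[C:2]=[O:4].FC(F)(F)[C:5](C1OCCO1)=[CH2:9]`. C5 is a quaternary carbon. It carries a trifluoromethyl group and an acetal carbon, and its other two bonds go to O4 and C9. That acetal carbon is the one between the two oxygen atoms of a saturated five-membered ring. Next to C5 stands C9, a methylene carbon with two hydrogens and no other substituent. C2 is a carbonyl carbon: it bears an unlabelled oxygen by a double bond and is also bonded to C9 and O4. O4 has no substituent of its own and bridges C2 and C5.

As drawn, from left to right, this step is a loss of carbon dioxide from a beta-lactone ([2+2] cycloreversion to an alkene).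

Which ring is at stake? The reactant `O=[C:2]1[CH2:9][C@@:5](C2OCCO2)(C(F)(F)F)[O:4]1` contains a four-membered ring. Its atoms run from C2 to C9, on to C5, on to O4 and back to C2.

Which bonds are lost? Two bonds break, and they are opposite sides of that ring. C9-C2 breaks, which parts the carbonyl carbon from the methylene carbon. C5-O4 breaks, which parts the ring oxygen from the quaternary carbon.

What becomes of the two remaining sides? C9-C5 rises to a double bond. O4-C2 rises to a double bond as well. No new connection between atoms is needed for either, as both pairs are already bonded in the reactant.

Which molecules leave the ring? C2 departs with O4 and the carbonyl oxygen, and those three atoms make up carbon dioxide, `O=C=O`. C5 and C9 stay bonded to each other and make up the alkene `C=C(C1OCCO1)C(F)(F)F`.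

What is left on the alkene? C5 keeps the trifluoromethyl group and the acetal carbon, and C9 is now a methylene end. The five-membered ring appears in the product as it stands in the reactant. C5 is drawn with a defined configuration in the reactant, and in the alkene it has three neighbours and is a stereocentre no longer.

How far a bond has come means the share that it has made of its change in Wiberg bond order between the path's two ends; energies are electronic, at B3LYP-D3(BJ)/def2-SVP, in the gas phase, counted from the minimum at the reactant end of the path. 41.9 kcal/mol up to the saddle point, -13.6 kcal/mol from end to end of the path. The saddle point in numbers: C9-C2 1.82 Å (bond order 0.51) and C5-O4 2.12 Å (bond order 0.20).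

62%: so far, on the mean, the two breaking bonds have come at the saddle point; over 142 steps of the class, computed alike, the median is 59%, and the middle eight tenths run from 57% to 60%: this step lies over the upper end of that span. Halved at the median of their reaction energies, -14.7 kcal/mol, these steps show a median of 59% at the saddle points of the more downhill half and of 59% in the other half: in this class the two halves do not part clearly; this step is of the less downhill half. From class to class: of the 87 classes computed alike, the third whose median reaction energies are the most downhill (-107.9 kcal/mol to -31.5 kcal/mol) has its classes' saddle points at a median of 27%, the middle third 39%, the third at the uphill end (-9.5 kcal/mol to +39.7 kcal/mol) 51%; this step's class, at -14.7 kcal/mol, is of the middle third; for related steps textbooks know this direction, the more downhill the earlier the saddle point, as the Hammond postulate. Of every 100 steps of this step's class 0 have the bond in C9-C2's place further along at the saddle point, 98 the one in C5-O4's place, and in 2 the two are level or no call can be made; in this step C5-O4 is the further along.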